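We write the step on the board: `C1CC[CH:9]=[N+:1]([O-:6])C1.c1coc(C[C:8]#[CH:5])n1>>c1coc(C[C:8]2=[CH:5][O:6][N:1]3CCCC[C@@H:9]32)n1`. On first sight the forecaster reasoned that the nitrone carbon would have to meet the substituted end of the alkyne. The step drawn here, read from left to right, is a 1,3-dipolar cycloaddition of a nitrone to an alkyne. To name the players, partner A is `[O-:6][N+:1]1=[CH:9]CCCC1`, which bears N1, O6 and C9, and partner B is `[CH:5]#[C:8]Cc1ncco1`, which bears C5 and C8.

Let us read the drawing slowly. N1 stands in a six-membered ring, carries O6, and is double-bonded to C9. C5 is the terminal alkyne carbon. C8 is the internal one, and it bears a methylene that leads to the oxazole ring. Two bonds must form, C9-C8 and O6-C5. C9-N1 drops to a single bond and C8-C5 drops to a double bond. C5, O6, N1, C9 and C8 end up in a new five-membered ring, fused to the old six-membered one.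

Now we follow the forecaster, who has only this drawing to go on. It expected the approach to C8 to bring an added burden and a somewhat worse orbital match. The arm should act through its methylene spacer mainly as a burden on C8, with a slight activation of the alkyne. The forecaster judged that the ring should hold the dipole ready for reaction. The linear alkyne carbons would have to bend, and that should make the alkyne a bit slower than an alkene. From these points the forecaster inferred a value for the barrier. It expected O6-C5 to be the shorter forming bond and C9-C8 to be the longer one. The forecaster reasoned that both forming bonds would remain far from their final lengths, and that the transition state would therefore be early.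

Now we turn to the calculation, and we take the energy first. The setting, unless another is named: electronic energy with zero-point energy, ωB97M-V/def2-TZVP//B3LYP-D3(BJ)/def2-SVP, the gas phase, with a barrier measured from the separated molecules. A first figure on the board is a barrier of 3.8 kcal/mol at B3LYP-D3(BJ)/def2-SVP in the gas phase, in electronic energy, above the separated molecules. The figure we carry forward is a barrier of 11.4 kcal/mol at ωB97M-V/def2-TZVP//B3LYP-D3(BJ)/def2-SVP in the gas phase, in electronic energy with zero-point energy, above the separated molecules, and the blind forecast of 15.5 kcal/mol for the barrier in electronic energy with zero-point energy above the separated molecules at ωB97M-V/def2-TZVP//B3LYP-D3(BJ)/def2-SVP in the gas phase lies 4.1 kcal/mol over the calculated value. Past the saddle point comes a reaction energy of -47.7 kcal/mol at ωB97M-V/def2-TZVP//B3LYP-D3(BJ)/def2-SVP in the gas phase, in electronic energy with zero-point energy, between the separate, relaxed molecules of the two sides.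

What does it cost to deform the partners? Here the electronic distortion energy of partner A at B3LYP-D3(BJ)/def2-SVP in the gas phase, 10.5 kcal/mol, is smaller than that of partner B, 12.4 kcal/mol. Against that we write an electronic interaction energy of -19.0 kcal/mol between the two distorted partners at the transition state at B3LYP-D3(BJ)/def2-SVP in the gas phase. We can also put the frontier orbitals on the board, where the gap from the HOMO of partner B to the LUMO of partner A at B3LYP-D3(BJ)/def2-SVP, 6.4 eV, is larger than the gap from the HOMO of partner A to the LUMO of partner B at B3LYP-D3(BJ)/def2-SVP, 5.4 eV.

What does the saddle point itself look like? It has a single imaginary frequency of 395i cm-1, and the path runs in one stage. We begin with the carbon end, where the structure has C9-C8 measuring 2.28 Å at the transition state; the forecast of 2.32 Å for C9-C8 is 0.04 Å longer than the calculated value and counts as a hit. At the oxygen end we find O6-C5 measuring 2.05 Å; the forecast of 2.12 Å for O6-C5 is 0.07 Å longer than the calculated value and counts as a hit. For scale, the finished ring has C9-C8 measuring 1.53 Å at the product end of the path and O6-C5 measuring 1.37 Å.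

How far have the bonds come? By bond order is meant the Wiberg bond order in the IAO basis, by charge the IAO charge, at B3LYP-D3(BJ)/def2-SVP. Charge moves between the molecules: partner A has given up 0.07 e of charge at the transition state, and partner B has taken up 0.07 e of charge at the transition state. The two new bonds show a bond order of 0.30 for C9-C8 at the transition state and a bond order of 0.34 for O6-C5. The bonds already in place stand at a bond order of 1.40 for C9-N1, a bond order of 2.49 for C8-C5 and a bond order of 1.21 for O6-N1. One last line goes on the board: on average the two forming bonds stand at 31% of their change in bond order, and the blind forecast that the transition state would be early holds: the transition state is early.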